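On the pyridine ring of this starting material, an azide group and a tert-butyl group sit on neighbouring carbons: `CC(C)(C)c1ccc[n:4][c:3]1[N:5]=[N+:6]=[N-:9]>>CC(C)(C)c1ccc[n:4]2[c:3]1[n:5][n:6][n:9]2`. The step drawn here, read from left to right, is an azide-tetrazole ring closure.

I start with the reactant, `CC(C)(C)c1ccc[n:4][c:3]1[N:5]=[N+:6]=[N-:9]`, and read it the way I read any bottle label. The ring has six atoms: five carbons and one nitrogen, N4. C3 stands directly beside N4 and carries the azide chain through N5. From N5 the chain runs through N6 to the end nitrogen, N9. The drawing puts a positive formal charge on N6 and a negative one on N9, while N5 carries none.

Now the neighbours. N4 has no substituent of its own. It is bonded to C3 on one side and to a ring carbon bearing hydrogen on the other. C3 has three neighbours: N4, N5 and the ring carbon that holds the tert-butyl group. That group is a quaternary carbon with three methyl groups on it, and it sits right next to the azide chain. The three remaining ring carbons each carry a hydrogen.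

Next I look at the other side of the arrow, `CC(C)(C)c1ccc[n:4]2[c:3]1[n:5][n:6][n:9]2`. The atoms are the same, and nothing has come or gone, so this is one molecule turning into an isomer of itself. Follow the path from N4 through C3, N5 and N6 to N9: those five atoms are a chain in the reactant, and the new bond N4-N9 joins its two ends. That is the one bond that forms, and the drawing shows no bond breaking. C3-N5, a single bond as drawn in the reactant, gains double-bond character in the new ring.

The product is therefore a fused system. A five-membered ring of four nitrogens and one carbon shares the atoms N4 and C3 with the six-membered ring. The formal charges of the azide are gone from the drawing. The tert-butyl group stays on its carbon, now beside the fusion atom C3.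

A bond's progress is the share made of its change in Wiberg bond order from end to end of the path; the energies, electronic, in the gas phase, at B3LYP-D3(BJ)/def2-SVP, count from the minimum at the reactant end of the path. 18.3 kcal/mol is the barrier, -3.0 kcal/mol the reaction energy. The saddle point in numbers: N4-N9 2.04 Å (bond order 0.40). 32%: so far the forming bond has come at the saddle point; over 382 steps of the class, computed alike, the median is 36%, and the middle eight tenths run from 23% to 39%: this step lies inside that span. These steps split at their median reaction energy, +0.9 kcal/mol: the half with the lower reaction energies has its saddle points at a median of 25%, the other half at 38%: in this class the bonds have come less far at the saddle points of the steps with the lower reaction energies; this step is of the half with the lower reaction energies. Three classes computed alike, in the order of their median reaction energies, each with that median and with the median of how far the bonds have come at its saddle points: a 1,3-dipolar cycloaddition of a nitrone to an alkyne, 223 steps: -43.3 kcal/mol, 31%; a 4 pi electrocyclic ring closure of a pentadienyl cation, 43 steps: -19.5 kcal/mol, 29%; this step's class, 382 steps: +0.9 kcal/mol, 36%. On a next step of this step's class allow for 13 points to either side of the class's median: eight of ten or more of its steps lie within that; less far the lower that next step's reaction energy. At the more reliable ωB97M-V/def2-TZVP the median reaction energy for this step's class would be about -5 kcal/mol in place of +0.9 kcal/mol, so over half of the steps counted for it are downhill, not uphill.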